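`C/[CH:4]=[N+:8](/C)[O-:9].COC(=O)[C:7](C(F)(F)F)=[O:1]`

Start with the groups on the reacting atoms. On the nitrone, C4 carries a methyl group and one hydrogen and is double-bonded to N8, while N8 carries a second methyl group and O9. On the carbonyl partner, C7 carries a trifluoromethyl group and a methoxycarbonyl group and is double-bonded to O1. The step as drawn: `C/[CH:4]=[N+:8](/C)[O-:9].COC(=O)[C:7](C(F)(F)F)=[O:1]>>COC(=O)[C@:7]1(C(F)(F)F)[O:9][N:8](C)[C@@H:4](C)[O:1]1`. The step drawn here, read from left to right, is a 1,3-dipolar cycloaddition of a nitrone to a carbonyl group.

Left side, then: two separate molecules. The nitrone is neutral overall but drawn with formal charges, plus on N8 and minus on O9. The partner has two carbonyl groups side by side: C7-O1 is the reacting one, and the carbon of the ester carbonyl is bonded directly to C7.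

Right side: one molecule, with no formal charges left. Its core is a saturated five-membered ring of two carbons, two oxygens and one nitrogen. The ring runs C7, O9, N8, C4, O1 and back to C7. New on this side are C4-O1 and O9-C7. The double bonds of the left side are gone: C4-N8 drops to a single bond, and O1-C7 drops to a single bond. Note what each atom is bonded to now: C7 holds two ring oxygens, O1 and O9, and C4 stands between N8 and O1. C4 and C7 are both stereocentres, each drawn with a defined configuration.

Electronic energies in the gas phase are used throughout; only the level of the energy changes: the geometries are those of B3LYP-D3(BJ)/def2-SVP; by reaction energy is meant the difference between the separate, relaxed molecules of the two sides. At B3LYP-D3(BJ)/def2-SVP this step's reaction energy is -24.7 kcal/mol; at B3LYP-D3(BJ)/def2-TZVP it is -15.7 kcal/mol; that is a shift of +9.0 kcal/mol. In this class, with 36 steps counted, the shift has a median of +7.9 kcal/mol, eight of ten from +5.9 kcal/mol to +9.0 kcal/mol; among those counted, this step lies at the upper end of that span. On a further step of the class, the estimate of the reaction energy at B3LYP-D3(BJ)/def2-TZVP is the value at B3LYP-D3(BJ)/def2-SVP plus 7.9 kcal/mol, usually to within 2.0 kcal/mol (how far the span above reaches from its median); what the margin covers is the shift's spread among the counted steps, not the error of either level. Worked on this step, -24.7 kcal/mol plus 7.9 kcal/mol makes -16.8 kcal/mol; the calculation at B3LYP-D3(BJ)/def2-TZVP has -15.7 kcal/mol, 1.1 kcal/mol away, inside the margin.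

How often such an estimate holds was counted on some computed cases of the class; for further cases it may hold less often.

For steps of this kind the more reliable ωB97M-V/def2-TZVP puts the reaction energy about 12 kcal/mol lower than B3LYP-D3(BJ)/def2-TZVP does, which would make it about -28 kcal/mol for this step.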